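`C[Si](C)(C)C[C:8](=[CH2:5])[CH-:3][N+:1]#[C:4]C`

In the reaction as drawn, C4 carries a methyl group and no hydrogen, C5 is a methylene end with two hydrogens, and C8, next to C5, carries a trimethylsilylmethyl group: `C[Si](C)(C)C[C:8](=[CH2:5])[CH-:3][N+:1]#[C:4]C>>C[Si](C)(C)C[C:8]1=[CH:3][N:1]=[C:4](C)[CH2:5]1`. The step drawn here, read from left to right, is a 1,5-electrocyclisation of a C-vinyl nitrile ylide. The silicon atom of the trimethylsilylmethyl group is separated from C8 by one methylene carbon. The reactant is an open chain that runs from C5 through C8, C3 and N1 to C4. C3 carries one hydrogen and a formal negative charge, N1 carries a formal positive charge, and the two charges cancel, leaving the molecule neutral overall. The product is a five-membered ring of four carbons and one nitrogen, and it is drawn with no formal charges. One new bond stands on the product side: C4-C5 forms, joining the two ends of the chain and closing the ring. No bond breaks as drawn. C8-C5 drops to a single bond, and C3-C8 rises to a double bond. The triple bond C4-N1 becomes a double bond. The formal charges on C3 and N1 are gone on the product side. Geometries, harmonic frequencies and energies are all computed at B3LYP-D3(BJ)/def2-SVP in the gas phase; throughout this class one molecule becomes another; the two reaction energies told here are taken between the reactant and the product, each at its lowest located minimum, as the product side's energy less the reactant side's. In electronic energy the reaction energy is -39.6 kcal/mol, with zero-point energy -38.0 kcal/mol: this step's correction comes to +1.6 kcal/mol. Every vibration keeps some energy even at absolute zero, its zero-point energy; the number of molecules stays the same, so no free motion is traded for vibration: the correction comes from vibrations that have grown stiffer or softer. Over 14,077 computed steps of every class in which one molecule becomes another (up to 26 non-hydrogen atoms), the correction has a median of 0.0 kcal/mol, and four in five lie between -0.9 kcal/mol and +1.8 kcal/mol; a step of an unknown class can go by its electronic reaction energy alone, give or take 1.8 kcal/mol. The 99 steps counted for this class have their median correction at +1.9 kcal/mol, and four in five of the corrections lie between +1.6 kcal/mol and +2.1 kcal/mol; this step's own correction lies at the lower end of that range. For a further step of the class: add 1.9 kcal/mol to its electronic reaction energy to obtain the one with zero-point energy; margin 0.3 kcal/mol, as far as that range reaches from the median; a margin here is on the correction alone, not on the reaction energy's own accuracy. Here the rule by the count of molecules leaves -39.6 kcal/mol as it stands, and the calculation gives -38.0 kcal/mol: a gap of 1.6 kcal/mol, inside that rule's margin of 1.8 kcal/mol. The class's rule yields -39.6 kcal/mol plus 1.9 kcal/mol, that is -37.7 kcal/mol, and leaves 0.3 kcal/mol to the computed -38.0 kcal/mol: inside the class's margin of 0.3 kcal/mol; the nearer estimate is the class's. With the geometries unchanged, a better level, ωB97M-V/def2-TZVP, gives this step an electronic reaction energy of -48.5 kcal/mol.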